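The bonds come first, and I read them off the drawing: `CCOC(=O)/[CH:1]=[S+:6]/[O-:3].CS[CH:5]=[CH2:4]>>CCOC(=O)[C@@H:1]1[S:6][O:3][CH2:4][C@H:5]1SC`. C1-C5 forms. O3-C4 forms. C1-S6 drops to a single bond. C5-C4 drops to a single bond. No pair of bonded atoms comes apart.

Now I check the atoms at the ends of those bonds. C1 carries the ester group and one hydrogen. S6 carries the formal positive charge on the left, and O3 the formal negative charge. On the right, both are neutral. In the alkene, C5 carries the methylthio group, and C4 is the methylene end. So the new ring holds five atoms: C1, S6, O3, C4 and C5. I can name the step now. As drawn, from left to right, this step is a 1,3-dipolar cycloaddition of a sulfine (a thiocarbonyl oxide) to an alkene. This sulfine has two forms, and this step starts from the one with the larger group on carbon across from the oxygen; its barrier and reaction energy count from that form alone.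

The saddle point in the calculation is exo, with the methylthio group as the reference group, and it is s-trans at the carbonyl group on C1. Three things are open. How high is this saddle point? How far does its height move from one kind of energy to the next? Where does the step end?

I fix my convention: the level is ωB97M-V/def2-TZVP//B3LYP-D3(BJ)/def2-SVP in the gas phase, the energies are given in electronic energy and a barrier is counted from the separated molecules, unless something else is named. I start from the bare electronic energy, and the calculation gives a barrier that comes to 22.4 kcal/mol above the separated molecules, in electronic energy at ωB97M-V/def2-TZVP//B3LYP-D3(BJ)/def2-SVP in the gas phase. Zero-point energy is my next stop, at a barrier that comes to 24.0 kcal/mol above the separated molecules, in electronic energy with zero-point energy at ωB97M-V/def2-TZVP//B3LYP-D3(BJ)/def2-SVP in the gas phase. Enthalpy comes now, with a barrier that comes to 23.3 kcal/mol above the separated molecules, in enthalpy at ωB97M-V/def2-TZVP//B3LYP-D3(BJ)/def2-SVP in the gas phase. I note the shift at the geometry's own level too: going from electronic energy to enthalpy at B3LYP-D3(BJ)/def2-SVP in the gas phase moves the barrier, counted from the separated molecules, by 0.9 kcal/mol: the two values count as about the same. Free energy is the next kind, and I write down a barrier that comes to 37.4 kcal/mol above the separated molecules, in free energy (harmonic, 1 atm) at ωB97M-V/def2-TZVP//B3LYP-D3(BJ)/def2-SVP in the gas phase. Going from electronic energy to free energy (harmonic, 1 atm) at B3LYP-D3(BJ)/def2-SVP in the gas phase raises the barrier, counted from the separated molecules, by 15.0 kcal/mol.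

Then I turn to the soft vibrations. The treatment of low modes after Grimme gives each vibration an entropy between that of a harmonic oscillator and that of a free rotor, closer to the rotor the softer the vibration, while zero-point energy and enthalpy stay harmonic. With that treatment I arrive at a barrier that comes to 38.0 kcal/mol above the separated molecules, in free energy (low modes after Grimme, 1 atm) at ωB97M-V/def2-TZVP//B3LYP-D3(BJ)/def2-SVP in the gas phase.

The standard state is my last switch. For the harmonic treatment, I now have a barrier that comes to 35.5 kcal/mol above the separated molecules, in free energy (harmonic, 1 M) at ωB97M-V/def2-TZVP//B3LYP-D3(BJ)/def2-SVP in the gas phase. For the low modes after Grimme, I have a barrier that comes to 36.1 kcal/mol above the separated molecules, in free energy (low modes after Grimme, 1 M) at ωB97M-V/def2-TZVP//B3LYP-D3(BJ)/def2-SVP in the gas phase.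

That leaves the end of the step, the ring itself. I reach a reaction energy that comes to -30.3 kcal/mol between the minima at the two ends of the path, in electronic energy at ωB97M-V/def2-TZVP//B3LYP-D3(BJ)/def2-SVP in the gas phase. I also have a reaction energy that comes to -32.0 kcal/mol between the minima at the two ends of the path, in electronic energy at B3LYP-D3(BJ)/def2-SVP in the gas phase.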